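Student: When this ring gives up dihydrogen from a single carbon, how does the path run and how high is the climb?

Begin with what is drawn. The reactant `[H]/N=C1/C=C(C)[CH2:1][O:9]1` is a five-membered ring. C1 is a methylene carbon that carries H1a and H1b. On one side it is bonded to the ring oxygen O9, on the other to the ring carbon that bears the methyl group and is part of the ring double bond. Beyond O9 sits the carbon with the exocyclic imine. In the step, C1-H1a breaks, C1-H1b breaks, and H1a-H1b forms, so both hydrogens leave from the same carbon as `[H][H]`. What remains is `CC1=[C:1]=[O+:9]C([NH-])=C1`, drawn with a positive oxygen and a negative nitrogen, and with C1 bonded only to O9 and to its carbon neighbour. The heavy atoms keep their connections.

A forecaster who saw only these structures tried to foresee the course. The forecaster reasoned that two strong bonds to hydrogen are traded for one bond between the hydrogens and a carbon with two neighbours. It reasoned that help from the oxygen next to C1 and from conjugation around the ring would take only some of the cost away, so the barrier should be very high. The forecaster pictured an unsymmetrical saddle point, and it thought that H1a would already have left C1 while H1b stayed near carbon. The new bond between the hydrogens was expected to form only as the pair departs, so C1-H1a should change ahead of H1a-H1b. Because the forecaster judged the step to be strongly endothermic, it expected a late transition state. It also expected a single stage with no hidden intermediate.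

Now walk along the path. Two conventions are needed for that: the level is B3LYP-D3(BJ)/def2-SVP in the gas phase and the energies are given in electronic energy, unless something else is named; a barrier is counted from the minimum at the reactant end of the path. Also, the bond orders are of Wiberg's kind, in the IAO basis.

Stop on the way up and look at the triangle of C1, H1a and H1b, at the distance between the two hydrogens and at each of their bonds to carbon: 26% into the stretch of the path in which the bonds change, the electronic energy at B3LYP-D3(BJ)/def2-SVP in the gas phase stands at 77.4 kcal/mol above the minimum at the reactant end of the path; H1a-H1b is 1.22 Å long (bond order 0.11), C1-H1a is 1.13 Å long (0.82), C1-H1b is 1.72 Å long (0.60). The guess that H1a would leave C1 ahead of H1b does not hold as labelled: H1b leaves first, though the two hydrogens are equivalent in the reactant.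

The top of the path is the next thing to ask about. The calculation finds a barrier of 88.2 kcal/mol in electronic energy above the minimum at the reactant end of the path at B3LYP-D3(BJ)/def2-SVP in the gas phase, and a single-point energy on the same geometry yields a barrier of 93.5 kcal/mol in electronic energy above the minimum at the reactant end of the path at ωB97M-V/def2-TZVP//B3LYP-D3(BJ)/def2-SVP in the gas phase. On the height, the blind forecast of 88.0 kcal/mol for the barrier in electronic energy above the minimum at the reactant end of the path at B3LYP-D3(BJ)/def2-SVP in the gas phase was 0.2 kcal/mol too low, which counts as a hit.

Where does this top lie among the bond changes? The transition state lies at 52% of the stretch of the path in which the bonds change. The blind forecast that the transition state would be late does not hold: judged by how far the bond changes have come, the transition state is central.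

What about the sequence of the two bonds that involve H1a? At the saddle point itself, at the transition state, C1-H1a and H1a-H1b are about equally far along. As to which moves before the other, the blind forecast that C1-H1a would change before H1a-H1b along the path stays open: the calculation does not settle it.

Then go on to the product end and look at the same three distances again, now with the hydrogen pair leaving the ring: 98% into the stretch of the path in which the bonds change, the electronic energy at B3LYP-D3(BJ)/def2-SVP in the gas phase stands at 83.2 kcal/mol above the minimum at the reactant end of the path; H1a-H1b is 0.77 Å long (bond order 0.92), C1-H1a is 2.04 Å long (0.07), C1-H1b is 2.70 Å long (0.06).

One question is left, that of the number of stages. The blind forecast that the path would run in one stage holds: along the path the bonds change in one stage.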